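`CC(N)[CH:4]1C[CH2:1]1.[OH2:3]`

The bonds C4-H3, C1-O3, O3-H3 and C1-C4 are those to be made and broken in `CC(N)[CH:4]1C[CH2:1]1.[OH2:3]>>CC(N)[CH2:4]C[CH2:1][OH:3]`. What changes in this step is this: a carbon-hydrogen bond forms, a carbon-oxygen bond forms, a carbon-carbon bond breaks and a hydrogen-oxygen bond breaks; the class of this step holds steps that start from two molecules, taken from a public data set and computed anew, that share one pattern of such changes with it. The class takes in which changing bonds share an atom and leaves out all else in a structure; in size the members go up to 10 non-hydrogen atoms.

One reactant is a cyclopropane whose three ring atoms are C1, C4 and a methylene carbon that carries no label. C1 is a methylene end of the ring and bears two hydrogens. C4 bears one hydrogen and a side chain, whose attached carbon holds a methyl group and an amino group. The other reactant is water, with O3 bonded to H3 and to a second hydrogen. C1-C4 is a bond of the cyclopropane ring, and O3-H3 is one of the two bonds at the oxygen of water. At the saddle point the reacting atoms C1, C4, O3 and H3 form a ring of four atoms. C1-C4 breaks, which opens the cyclopropane, and O3-H3 breaks. C1-O3 forms as a new bond, and C4-H3 forms as a new bond. The product is an open-chain amino alcohol in which C1 now bears a hydroxyl group and C4 has gained H3 as its second hydrogen.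

One level throughout, B3LYP-D3(BJ)/def2-SVP, gas phase, geometries and harmonic frequencies included; in this class two molecules meet at the saddle point; each barrier is taken from the separated molecules. Zero-point energy is what a molecule's vibrations keep at absolute zero; a barrier takes in its change from starting point to saddle point. This step's barrier goes from 74.8 kcal/mol in electronic energy to 72.2 kcal/mol with zero-point energy: by -2.6 kcal/mol. Four in five of 66 counted steps of the class show a correction from -4.1 kcal/mol to -1.3 kcal/mol, median -3.2 kcal/mol; this step's correction lies inside that range. The rule to carry over: electronic barrier less 3.2 kcal/mol gives the barrier with zero-point energy, within 1.9 kcal/mol for at least four in five counted steps. What the median correction gives here, 71.6 kcal/mol, misses the computed 72.2 kcal/mol by 0.6 kcal/mol: inside the margin. With the geometries unchanged, a better level, ωB97M-V/def2-TZVP, gives this step an electronic barrier of 82.4 kcal/mol.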